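At the reactant end of the path stand two separate molecules, each with every bond as drawn on the left of the scheme. The step as drawn is `Brc1ccc(C[C:1]#[CH:4])cc1.C[S:2][OH:5]>>C[S@@:2]([C:1](Cc1ccc(Br)cc1)=[CH2:4])=[O:5]`. As drawn, from left to right, this step is a syn addition of a sulfenic acid to an alkyne over five centres, giving the vinyl sulfoxide.

One molecule on the left holds a triple bond between C1 and C4. C4 is the terminal carbon and carries one hydrogen of its own. C1 carries a methylene group, and that methylene group links the alkyne to a benzene ring with bromine at the opposite ring position. The other molecule is small: S2 bears a methyl group and is bonded to O5, and O5 bears H5.

On the right there is one molecule. S2 keeps its methyl group, is bonded to C1 and is doubly bonded to O5. C1 and C4 are joined by a double bond, and the former H5 stands on C4, which now carries two hydrogens. Reading the two sides against each other gives the bonds that change as drawn: C4-H5 forms, C1-S2 forms and O5-H5 breaks. H5 thus passes from O5 to C4, and the sulfur atom gains a bond to carbon.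

The level is B3LYP-D3(BJ)/def2-SVP in the gas phase and the energies are given in electronic energy, unless something else is named; a barrier is counted from the complex of the two partners. By bond order is meant the Wiberg bond order in the IAO basis. The atoms to look at are H5, C4, C1 and S2. At 2% of the stretch of the path in which the bonds change the electronic energy at B3LYP-D3(BJ)/def2-SVP in the gas phase is 5.3 kcal/mol above the complex of the two partners, with C4-H5 at 1.90 Å (bond order 0.07), C1-S2 at 2.82 Å (0.06), O5-H5 at 0.98 Å (0.80).

Where does the transition state lie? The transition state is reached at 51% of the stretch of the path in which the bonds change.

How high does it stand? The climb comes out as a barrier of 15.2 kcal/mol above the complex of the two partners, in electronic energy at B3LYP-D3(BJ)/def2-SVP in the gas phase. Beside it stands a barrier of 18.8 kcal/mol above the complex of the two partners, in electronic energy at ωB97M-V/def2-TZVP//B3LYP-D3(BJ)/def2-SVP in the gas phase. The path has a single stage.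

How far have the three bonds come at the transition state? At the transition state the three forming and breaking bonds stand, on average, at 41% of their change in bond order; under 40% counts as early and over 60% as late, so it is central; the per cent of the stretch measures something else, the place on the way.

Do O5-H5 and C4-H5 change together or one after the other? Along the path O5-H5 and C4-H5 change together. O5-H5 and C4-H5 are about equally far along at the transition state. In numbers, O5-H5 has made half of its change by 54% of the stretch of the path in which the bonds change, and C4-H5 has made half of its change by 55% of that stretch.

And where on the path does the sulfur-carbon bond make its change? C1-S2 has made half of its change by 53% of that stretch.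

The bonds to look at once more are C4-H5, C1-S2 and O5-H5. At 98% of the stretch of the path in which the bonds change the electronic energy at B3LYP-D3(BJ)/def2-SVP in the gas phase is 10.8 kcal/mol below the complex of the two partners, with C4-H5 at 1.10 Å (bond order 0.89), C1-S2 at 2.00 Å (0.76), O5-H5 at 1.97 Å (0.05).

From the point at 98% of that stretch the energy has 5.9 kcal/mol yet to fall to the minimum at the product end of the path. The calculation finds a -16.7 kcal/mol reaction energy between the minima at the two ends of the path, in electronic energy at B3LYP-D3(BJ)/def2-SVP in the gas phase.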